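At the transition state of this step, where do the two hydrogens stand between their heavy atoms?

The reaction as drawn: `[C@@H]1(O[C@@H]([C@H](O)[C@@H]1O)n1c2[nH:8][c:4](=[O:5])n(C)/c(c2nc1NN)=N/[H])CO.C[OH:6]>>Cn1[c:4]([OH:5])[n:8]c2n([C@@H]3[C@@H]([C@H](O)[C@H](O3)CO)O)c(nc2/c1=N\[H])NN.C[OH:6]`

In kind, the step is a proton shift from a nitrogen to the oxygen of the carbonyl group beside it, with methanol carrying the proton.

Reading the substrate: a six-membered ring is fused to a five-membered ring. In the six-membered ring, C4 carries O5 as its carbonyl oxygen and sits between N8, which bears H8, and a ring nitrogen with a methyl group. The carbon on the far side of that methylated nitrogen carries an imine group. The five-membered ring holds a hydrazinyl group, and one of its nitrogens carries a sugar ring. The other partner, methanol, offers O6 with H6 on it.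

What has to change: O5-H6 forms, H8-O6 forms, N8-H8 breaks, H6-O6 breaks. In the product, the former H6 sits on O5 as part of a hydroxyl group, N8 has lost its hydrogen, and methanol is methanol again, with the former H8 on O6 in place of H6. C4-O5 becomes a single bond and C4-N8 gains double-bond character.

Open questions. At the saddle point, does H6 stand nearer O5 or O6? Does H8 stand nearer N8 or O6? Do the bonds at C4 show the change as well?

For scale, the bonds that break show N8-H8 measuring 1.02 Å at the reactant end and H6-O6 at 0.97 Å in the path's first minimum. The new bonds show O5-H6 at 0.99 Å at the path's end and H8-O6 at 0.98 Å at the end of the path. Between those pictures, the saddle point has 1.25 Å for O5-H6 and 1.17 Å for H8-O6 and 1.33 Å for N8-H8 and 1.18 Å for H6-O6 at the transition state.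

Now for how far each bond has changed: the bond orders are Wiberg's, from GFN2-xTB. Around H6, the computation shows a bond order of 0.36 for O5-H6 at the saddle and a bond order of 0.47 for H6-O6. Around H8, the same structure has a bond order of 0.51 for H8-O6 and a bond order of 0.35 for N8-H8. At C4 the picture shows a bond order of 1.29 for C4-N8 and a bond order of 1.33 for C4-O5.

On to the energy.

A neural network potential named OrbMol v2 supplied coordinates and energies. The potential mimics ωB97M-V with def2-TZVPD. The electronic energies were corrected by a small network taught on related steps at the potential's target DFT level.

For everything below, barriers are counted from the complex of the two partners, in gas-phase free energy (low modes treated after Grimme, 1 atm and 298 K). How high is the climb? The step needs a barrier that comes to 11.0 kcal/mol. And where do the products lie? The balance of the step is a 4.5 kcal/mol reaction energy from start to end of the path, where the products lie together as one complex. The barrier counts from a single conformer and arrangement of the partners, and a lower one is not ruled out. The thermal terms come from the uncorrected potential.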